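`[N-:4]=[N+:1]=[O:5].C[C:9]#[C:2]C1CCCC1`

The alkyne carries a methyl group on C9 and a cyclopentyl ring on C2, and its two triply bonded carbons are the atoms that nitrous oxide has to meet. Nitrous oxide has N4 at one end and O5 at the other, with the formal negative charge on N4 and the formal positive charge on the central N1. The step as drawn is `[N-:4]=[N+:1]=[O:5].C[C:9]#[C:2]C1CCCC1>>C[c:9]1[n:4][n:1][o:5][c:2]1C1CCCC1`. Two bonds form, O5-C2 and N4-C9. The drawn product has a five-membered ring in which C9 keeps its methyl group and C2 keeps its cyclopentyl ring. As drawn, from left to right, this step is a 1,3-dipolar cycloaddition of nitrous oxide to an alkyne.

How high is the barrier of this step, and which number does that phrase stand for once the kind of energy, the level and the medium are chosen? Unless the sentence names something else, read every energy as electronic energy at ωB97M-V/def2-TZVP on geometries from B3LYP-D3(BJ)/def2-SVP in the gas phase and every barrier as measured from the separated molecules. On that convention, the calculation places the saddle point at a barrier of 28.3 kcal/mol in electronic energy above the separated molecules at ωB97M-V/def2-TZVP//B3LYP-D3(BJ)/def2-SVP in the gas phase.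

The first term to enter is zero-point energy, which leads to a barrier of 29.0 kcal/mol in electronic energy with zero-point energy above the separated molecules at ωB97M-V/def2-TZVP//B3LYP-D3(BJ)/def2-SVP in the gas phase. The barrier, counted from the separated molecules, moves by 0.7 kcal/mol when electronic energy with zero-point energy takes the place of electronic energy at B3LYP-D3(BJ)/def2-SVP in the gas phase: the two values count as about the same. Enthalpy is the next kind, and the calculation returns a barrier of 28.3 kcal/mol in enthalpy above the separated molecules at ωB97M-V/def2-TZVP//B3LYP-D3(BJ)/def2-SVP in the gas phase. The barrier, counted from the separated molecules, moves by 0.0 kcal/mol when enthalpy takes the place of electronic energy at B3LYP-D3(BJ)/def2-SVP in the gas phase: the two values count as about the same. Free energy comes next, at first with a harmonic treatment and a pressure reference, and it stands at a barrier of 41.0 kcal/mol in free energy (harmonic, 1 atm) above the separated molecules at ωB97M-V/def2-TZVP//B3LYP-D3(BJ)/def2-SVP in the gas phase. The barrier, counted from the separated molecules, rises by 12.7 kcal/mol when free energy (harmonic, 1 atm) takes the place of electronic energy at B3LYP-D3(BJ)/def2-SVP in the gas phase. The treatment of the low modes is a further choice within free energy, and it leads to a barrier of 40.6 kcal/mol in free energy (low modes after Grimme, 1 atm) above the separated molecules at ωB97M-V/def2-TZVP//B3LYP-D3(BJ)/def2-SVP in the gas phase.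

A standard state is the reference concentration of each dissolved species, or the reference pressure of a gas, at which a free energy is quoted. Harmonic free energy with the concentration reference amounts to a barrier of 39.1 kcal/mol in free energy (harmonic, 1 M) above the separated molecules at ωB97M-V/def2-TZVP//B3LYP-D3(BJ)/def2-SVP in the gas phase. Low modes after Grimme with that same reference yield a barrier of 38.7 kcal/mol in free energy (low modes after Grimme, 1 M) above the separated molecules at ωB97M-V/def2-TZVP//B3LYP-D3(BJ)/def2-SVP in the gas phase. The barrier, counted from the separated molecules, rises by 10.4 kcal/mol when free energy (low modes after Grimme, 1 M) takes the place of electronic energy at B3LYP-D3(BJ)/def2-SVP in the gas phase.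

The geometries stay fixed in the next comparison, and only the evaluation of the energy changes. One set of structures, the saddle point and the minima on both sides as optimised at B3LYP-D3(BJ)/def2-SVP, gives a barrier in electronic energy above the separated molecules in the gas phase of 22.7 kcal/mol at B3LYP-D3(BJ)/def2-SVP, 25.2 kcal/mol at B3LYP/6-31G(d), 20.8 kcal/mol at B3LYP-D3(BJ)/6-31G(d), 26.8 kcal/mol at M06-2X/6-31G(d) and 28.3 kcal/mol at ωB97M-V/def2-TZVP. Three of these levels can also be set against the level of the geometry itself. In one case, with B3LYP-D3(BJ)/def2-SVP as the reference, B3LYP/6-31G(d)//B3LYP-D3(BJ)/def2-SVP gives a barrier, counted from the separated molecules, that is 2.5 kcal/mol higher, in electronic energy in the gas phase. In a second, with B3LYP-D3(BJ)/def2-SVP as the reference, B3LYP-D3(BJ)/6-31G(d)//B3LYP-D3(BJ)/def2-SVP gives a barrier, counted from the separated molecules, that is 1.9 kcal/mol lower, in electronic energy in the gas phase. In a third, with B3LYP-D3(BJ)/def2-SVP as the reference, M06-2X/6-31G(d)//B3LYP-D3(BJ)/def2-SVP gives a barrier, counted from the separated molecules, that is 4.1 kcal/mol higher, in electronic energy in the gas phase.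

Continuum solvent models are the last variation. With the first model, at B3LYP-D3(BJ)/def2-SVP, in electronic energy, a conductor-like polarizable continuum model of acetonitrile in place of the gas phase raises the barrier, counted from the separated molecules, by 1.5 kcal/mol. With the second, at B3LYP-D3(BJ)/def2-SVP, in electronic energy, the SMD (solvation model based on density) continuum model of acetonitrile in place of the gas phase moves the barrier, counted from the separated molecules, by 0.9 kcal/mol: the two values count as about the same. The other solvent comes next: at B3LYP-D3(BJ)/def2-SVP, in electronic energy, a conductor-like polarizable continuum model of toluene in place of the gas phase moves the barrier, counted from the separated molecules, by 0.9 kcal/mol: the two values count as about the same, and at B3LYP-D3(BJ)/def2-SVP, in electronic energy, the SMD (solvation model based on density) continuum model of toluene in place of the gas phase moves the barrier, counted from the separated molecules, by 0.5 kcal/mol: the two values count as about the same.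

Where does the step lead? The step shows a reaction energy of -39.0 kcal/mol in electronic energy between the minima at the two ends of the path at B3LYP-D3(BJ)/def2-SVP in the gas phase. The path has a reaction energy of -41.7 kcal/mol in electronic energy between the minima at the two ends of the path at ωB97M-V/def2-TZVP//B3LYP-D3(BJ)/def2-SVP in the gas phase.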